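Look at the reactant with me, `CC1(C)N[N:8]([CH:4]=[CH2:6])[C:5]1=[CH2:3]`. What sits around the reacting atoms? N8 is a ring nitrogen of a four-membered ring, and its ring neighbours are the other nitrogen and C5. N8 carries a vinyl group, C4 joined to the methylene end C6. C5 bears a methylene group outside the ring, C3, and one hydrogen of C3 is H3. The ring carbon next to C5 holds two methyl groups.

Now the product, `CC(C)(N/[N:8]=[CH:4]/[CH3:6])[C:5]#[CH:3]`. What has to happen on the way? H3 leaves C3 and ends on C6, so C3-H3 breaks and C6-H3 forms. N8-C5 breaks, which opens the small ring. C5-C3 becomes a triple bond, C4-N8 rises to a double bond, and C6-C4 drops to a single bond. At the saddle point the reacting atoms form a ring of six atoms.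

The saddle point and the minima on both sides of it were optimised at B3LYP-D3(BJ)/def2-SVP; each of the other levels is a single point on those structures. How high is the barrier, and how far does the number differ from level to level? A convention is needed here: energies are given in electronic energy at B3LYP-D3(BJ)/def2-SVP in the gas phase, unless something else is named, and a barrier is counted from the minimum at the reactant end of the path.

You hear the shifts before the barriers, beginning with the same level stripped of its correction term. In the calculation, going from B3LYP-D3(BJ)/def2-SVP to B3LYP/def2-SVP//B3LYP-D3(BJ)/def2-SVP, in electronic energy in the gas phase, moves the barrier, counted from the minimum at the reactant end of the path, by 0.6 kcal/mol, which counts as about the same. What about the next level? Here going from B3LYP-D3(BJ)/def2-SVP to M06-2X/def2-TZVP//B3LYP-D3(BJ)/def2-SVP, in electronic energy in the gas phase, moves the barrier, counted from the minimum at the reactant end of the path, by 0.4 kcal/mol, which counts as about the same. One level is left, and going from B3LYP-D3(BJ)/def2-SVP to ωB97M-V/def2-TZVP//B3LYP-D3(BJ)/def2-SVP, in electronic energy in the gas phase, moves the barrier, counted from the minimum at the reactant end of the path, by 0.5 kcal/mol, which counts as about the same.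

Now the barriers themselves, in that order. For this hydrogen shift with ring opening, the barrier in electronic energy above the minimum at the reactant end of the path in the gas phase, always with the saddle point and the minima on both sides as optimised at B3LYP-D3(BJ)/def2-SVP, comes to 56.9 kcal/mol at B3LYP-D3(BJ)/def2-SVP, 57.5 kcal/mol at B3LYP/def2-SVP, 57.3 kcal/mol at M06-2X/def2-TZVP and 57.4 kcal/mol at ωB97M-V/def2-TZVP.

And the reaction energy? Computed at the geometry's own level, the step has a reaction energy of 13.9 kcal/mol in electronic energy between the minima at the two ends of the path at B3LYP-D3(BJ)/def2-SVP in the gas phase. The next calculation gives a reaction energy of 13.3 kcal/mol in electronic energy between the minima at the two ends of the path at B3LYP/def2-SVP//B3LYP-D3(BJ)/def2-SVP in the gas phase. Then comes a reaction energy of 7.8 kcal/mol in electronic energy between the minima at the two ends of the path at M06-2X/def2-TZVP//B3LYP-D3(BJ)/def2-SVP in the gas phase. The remaining single points yield a reaction energy of 9.4 kcal/mol in electronic energy between the minima at the two ends of the path at ωB97M-V/def2-TZVP//B3LYP-D3(BJ)/def2-SVP in the gas phase.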